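The groups at the reacting atoms can be read off `Fc1c(F)c(F)c(C[C:7]#[CH:4])c(F)c1F.C[S:3][OH:6]>>C[S@@:3]([C:7](Cc1c(F)c(F)c(F)c(F)c1F)=[CH2:4])=[O:6]`: in the first molecule on the left, C7 bears a methylene group that links it to a pentafluorophenyl ring and C4 bears one hydrogen, while in the second, S3 bears a methyl group and O6, and O6 bears H6. The step drawn here, read from left to right, is a syn addition of a sulfenic acid to an alkyne over five centres, giving the vinyl sulfoxide. The first molecule, `[CH:4]#[C:7]Cc1c(F)c(F)c(F)c(F)c1F`, is an alkyne with its triple bond at the chain end. Its six-membered ring carries five fluorine atoms, and the sixth ring position holds the methylene group. The second molecule, `C[S:3][OH:6]`, is the sulfenic acid, with a single bond from sulfur to oxygen. The right side holds one molecule, `[CH2:4]=[C:7](Cc1c(F)c(F)c(F)c(F)c1F)[S@:3](C)=[O:6]`, the vinyl sulfoxide. On that side C7-S3 is a new bond, and it joins the two molecules into one. C4-H6 is also a new bond, and O6-H6 is lost: H6 passes from O6 to C4. C4-C7 stands as a triple bond on the left and as a double bond on the right. On the right, C4 is a methylene end that bears the former H6 and its original hydrogen. C7 there has three neighbours: C4, S3 and the methylene group that leads to the ring. S3 there has three bonded partners: the methyl carbon, C7 and O6. The sulfur-oxygen bond is drawn double in the product, and O6 bears no hydrogen. The drawing gives S3 one defined configuration. The two levels differ in how the energy is computed, not in the structures: the geometries are those of B3LYP-D3(BJ)/def2-SVP; all energies are electronic energies in the gas phase; a reaction energy is the difference between the separate, relaxed molecules of the two sides. This step's reaction energy reads -28.9 kcal/mol at B3LYP-D3(BJ)/def2-SVP and -34.2 kcal/mol at B3LYP-D3(BJ)/def2-TZVP; that is a shift of -5.3 kcal/mol. In this class, with 289 steps counted, shifts run from -6.6 kcal/mol to -4.5 kcal/mol in eight cases of ten, with a median of -5.9 kcal/mol; this step is among those counted and lies inside that span. For a further step of this class, its reaction energy at B3LYP-D3(BJ)/def2-SVP less 5.9 kcal/mol stands for the one at B3LYP-D3(BJ)/def2-TZVP, with a margin of 1.4 kcal/mol (how far that span reaches from its median); what the margin covers is the shift's spread among the counted steps, not the error of either level. Worked on this step, -28.9 kcal/mol less 5.9 kcal/mol makes -34.8 kcal/mol; at B3LYP-D3(BJ)/def2-TZVP the calculation gives -34.2 kcal/mol; the two values lie 0.6 kcal/mol apart, inside the margin.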